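`CN(C)C(=O)[CH:9]=[N+:8]=[N-:7].COC(=O)[C:3]#[C:1]C(F)(F)F`

The question is which bonds this step makes between its two molecules, and how the step stands within its class. A dimethylamide group and one hydrogen sit on C9 of the diazo compound `CN(C)C(=O)[CH:9]=[N+:8]=[N-:7]`. C9 is double-bonded to N8, and N8 is double-bonded in turn to the terminal nitrogen N7; the drawing puts a formal positive charge on N8 and a formal negative charge on N7. A trifluoromethyl group sits on C1 and a methyl ester group on C3 of the alkyne `COC(=O)[C:3]#[C:1]C(F)(F)F`, and a triple bond joins C1 and C3. The reaction as drawn is `CN(C)C(=O)[CH:9]=[N+:8]=[N-:7].COC(=O)[C:3]#[C:1]C(F)(F)F>>COC(=O)[C:3]1=[C:1](C(F)(F)F)[C@H:9](C(=O)N(C)C)[N:8]=[N:7]1`. The step drawn here, read from left to right, is a 1,3-dipolar cycloaddition of a diazo compound to an alkyne. The product `COC(=O)[C:3]1=[C:1](C(F)(F)F)[C@H:9](C(=O)N(C)C)[N:8]=[N:7]1` is a single ring of five atoms, running C1, C3, N7, N8, C9 and back to C1. Two bonds form, and each links one molecule to the other. C9-C1 forms between the carbon with the dimethylamide group and the carbon with the trifluoromethyl group. N7-C3 forms between the terminal nitrogen and the carbon with the ester group. No atom leaves: the product holds every atom of both reactants. C9-N8 drops to a single bond. C1-C3, a triple bond in the alkyne, is a double bond in the product. C1 and C3 each have two neighbours in the alkyne and three in the product. The formal charges on N8 and N7 are gone from the product, which has none drawn. C9 bears four different groups in the product: the hydrogen, the dimethylamide group, N8 and C1. It is a stereocentre, drawn with one configuration. Each reaction energy is taken between the separate, relaxed molecules of the two sides; both levels are run on one set of geometries, from B3LYP-D3(BJ)/def2-SVP; the energies are electronic, in the gas phase. The reaction energy of this step is -44.8 kcal/mol at B3LYP/def2-SVP, -53.6 kcal/mol at B3LYP-D3(BJ)/def2-SVP; that is a shift of -8.8 kcal/mol. Within the class, over 479 counted steps, shifts run from -9.5 kcal/mol to -5.5 kcal/mol in eight cases of ten, with a median of -7.3 kcal/mol; this step, one of those counted, lies inside that span. With a further step of this class in hand, its reaction energy at B3LYP/def2-SVP less 7.3 kcal/mol stands for the one at B3LYP-D3(BJ)/def2-SVP, with a margin of 2.2 kcal/mol, as far as that span reaches from the median; such a margin covers the move from one level to the other and says nothing of the error left at the second. Worked on this step, -44.8 kcal/mol less 7.3 kcal/mol makes -52.1 kcal/mol, where B3LYP-D3(BJ)/def2-SVP gives -53.6 kcal/mol; the difference, 1.5 kcal/mol, is inside the margin.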